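Before any number, what do the drawings fix? The hydrogen member is `[CH2:2]=[CH:1][CH:3]=[CH2:7].FC[CH:5]=[O:8]>>FC[C@@H:5]1[CH2:2][CH:1]=[CH:3][CH2:7][O:8]1`, and the acetoxy member is `CC(=O)O/[CH:7]=[CH:3]/[CH:1]=[CH2:2].FC[CH:5]=[O:8]>>CC(=O)O[C@@H:7]1[CH:3]=[CH:1][CH2:2][C@H:5](CF)[O:8]1`. In each, two bonds form, C2-C5 and C7-O8, and the drawn product holds a ring of six atoms. The one change is the group on C7: a hydrogen in one member, an acetoxy group in the other. C7 is an end of the diene and gains a bond to O8, so the group sits directly on a reacting atom. C2, the other end of the diene, is a methylene end in each member. C5 is the aldehyde carbon and carries the fluoromethyl group.

What might the new group do to the step? The forecaster reasoned that the aldehyde would be the electron-poor partner and that added electron density on the diene should lower the barrier. It argued that the ester oxygen on C7 would donate a lone pair into the diene, and that density would gather at C2. The forecaster thought that the ester carbonyl would pull part of that density back, and that the net effect would still be a donor's. It concluded that the acetoxy member should have the lower barrier, and that the ester would temper the gap.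

Energies are given in electronic energy at ωB97M-V/def2-TZVP//B3LYP-D3(BJ)/def2-SVP in the gas phase and a barrier is counted from the separated molecules, unless something else is named. The blind forecast that the acetoxy member would have the lower barrier holds: the barrier in electronic energy above the separated molecules at ωB97M-V/def2-TZVP//B3LYP-D3(BJ)/def2-SVP in the gas phase for the acetoxy member, 17.3 kcal/mol, is lower than that for the hydrogen member, 22.3 kcal/mol. On the size of the gap, the blind forecast of 3.0 kcal/mol for the gap by which the acetoxy member would lie below the other, both barriers taken in electronic energy above the separated molecules at ωB97M-V/def2-TZVP//B3LYP-D3(BJ)/def2-SVP in the gas phase, came out 2.0 kcal/mol too small, which counts as a hit. In the calculation, the barrier in electronic energy above the separated molecules at ωB97M-V/def2-TZVP//B3LYP-D3(BJ)/def2-SVP in the gas phase of the acetoxy member lies 5.0 kcal/mol below that of the hydrogen member.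

A barrier is one figure for a whole event; the bonds at the transition state still have to be looked at, one at a time. Bond orders are Wiberg bond orders in the IAO basis, at B3LYP-D3(BJ)/def2-SVP. The group stands on C7. The bond to ask about next is C7-O8. How long is it in each member? C7-O8 at the transition state of the acetoxy member, 2.10 Å, is longer than that bond at the transition state of the hydrogen member, 2.06 Å. What of C2-C5, at the other end of the diene? The acetoxy member shows lengths of 2.01 Å for C2-C5 and 2.10 Å for C7-O8 at the transition state of the acetoxy member, and the hydrogen member shows lengths of 2.03 Å for C2-C5 and 2.06 Å for C7-O8 at the transition state of the hydrogen member. Does either member stand apart in C2-C5 or in overall progress? The two members are about the same in the C2-C5 distance and the mean share of their change in bond order that the two forming bonds have made, all at the transition state. Within the acetoxy member, does one bond stand in front? C2-C5 is further along than C7-O8 at the transition state of the acetoxy member. How evenly do the two bonds change, then? The synchronicity at the transition state of the acetoxy member, 0.73, is smaller than that at the transition state of the hydrogen member, 0.86.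

And where does each step end, once the ring is closed? The reaction energy in electronic energy between the separate, relaxed molecules of the two sides at ωB97M-V/def2-TZVP//B3LYP-D3(BJ)/def2-SVP in the gas phase for the hydrogen member, -29.8 kcal/mol, is higher than that for the acetoxy member, -34.2 kcal/mol. A sceptic still asks what the barriers look like at the level of the geometries. The barrier in electronic energy above the separated molecules at B3LYP-D3(BJ)/def2-SVP in the gas phase for the acetoxy member, 11.9 kcal/mol, is lower than that for the hydrogen member, 16.4 kcal/mol.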